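In `COC(=O)[C:7]([CH2:4][C@@H:2](F)[CH:9]=[CH2:6])=[CH2:1]>>COC(=O)[C:7](=[CH2:4])[CH2:1][CH2:6]/[CH:9]=[CH:2]/F`, I have to make C6-C1 and break C2-C4. I read the reactant next. C7 carries the ester group and holds the double bond to C1. C4 is the methylene between C7 and C2. C2 carries the fluorine and is joined to C9, and C9 holds the double bond to C6. So the chain of reacting atoms runs C1, C7, C4, C2, C9, C6, and its two ends are the atoms that must join.

I go through what else changes along that chain. C9-C2 rises to a double bond. C4-C7 rises to a double bond. C6-C9 drops to a single bond. C7-C1 drops to a single bond. In the product the fluorine stands on C2, which holds a double bond to C9, and C7, still with its ester group, holds a double bond to C4.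

The step drawn here, read from left to right, is a Cope rearrangement.

Now I fix the structures. The saddle point and the minima on both sides were optimised at B3LYP-D3(BJ)/def2-SVP in the gas phase. At the saddle point the reacting atoms form a ring of six atoms, in a boat shape.

What is open? How high is the barrier? How far does that number differ from level to level? What energy separates reactant and product? I take the other levels as single points on those structures, in this order: B3LYP/def2-SVP, M06-2X/6-31G(d), PBE0-D3(BJ)/def2-TZVP, and then ωB97M-V/def2-TZVP.

Energies are given in electronic energy at B3LYP-D3(BJ)/def2-SVP in the gas phase and a barrier is counted from the reactant at its lowest located minimum, unless something else is named.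

I begin the barriers with a 40.6 kcal/mol barrier at B3LYP-D3(BJ)/def2-SVP in the gas phase, in electronic energy, above the reactant at its lowest located minimum. Next comes a 44.2 kcal/mol barrier at B3LYP/def2-SVP//B3LYP-D3(BJ)/def2-SVP in the gas phase, in electronic energy, above the reactant at its lowest located minimum. Then I have a 45.7 kcal/mol barrier at M06-2X/6-31G(d)//B3LYP-D3(BJ)/def2-SVP in the gas phase, in electronic energy, above the reactant at its lowest located minimum. The following single point gives a 41.5 kcal/mol barrier at PBE0-D3(BJ)/def2-TZVP//B3LYP-D3(BJ)/def2-SVP in the gas phase, in electronic energy, above the reactant at its lowest located minimum. The final one gives a 47.5 kcal/mol barrier at ωB97M-V/def2-TZVP//B3LYP-D3(BJ)/def2-SVP in the gas phase, in electronic energy, above the reactant at its lowest located minimum.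

Now the reaction energies. I begin again with a reaction energy of 0.7 kcal/mol at B3LYP-D3(BJ)/def2-SVP in the gas phase, in electronic energy, between the reactant and the product, each at its lowest located minimum. Next comes a reaction energy of 2.9 kcal/mol at B3LYP/def2-SVP//B3LYP-D3(BJ)/def2-SVP in the gas phase, in electronic energy, between the reactant and the product, each at its lowest located minimum. Then I have a reaction energy of 1.2 kcal/mol at M06-2X/6-31G(d)//B3LYP-D3(BJ)/def2-SVP in the gas phase, in electronic energy, between the reactant and the product, each at its lowest located minimum. The following single point gives a reaction energy of 1.2 kcal/mol at PBE0-D3(BJ)/def2-TZVP//B3LYP-D3(BJ)/def2-SVP in the gas phase, in electronic energy, between the reactant and the product, each at its lowest located minimum. The final one gives a reaction energy of 2.0 kcal/mol at ωB97M-V/def2-TZVP//B3LYP-D3(BJ)/def2-SVP in the gas phase, in electronic energy, between the reactant and the product, each at its lowest located minimum.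

Now I set each barrier against the one from the level of the optimisation, keeping my order. To start, going from B3LYP-D3(BJ)/def2-SVP to B3LYP/def2-SVP//B3LYP-D3(BJ)/def2-SVP, in electronic energy in the gas phase, raises the barrier, counted from the reactant at its lowest located minimum, by 3.6 kcal/mol. Next, going from B3LYP-D3(BJ)/def2-SVP to M06-2X/6-31G(d)//B3LYP-D3(BJ)/def2-SVP, in electronic energy in the gas phase, raises the barrier, counted from the reactant at its lowest located minimum, by 5.1 kcal/mol. Then, going from B3LYP-D3(BJ)/def2-SVP to PBE0-D3(BJ)/def2-TZVP//B3LYP-D3(BJ)/def2-SVP, in electronic energy in the gas phase, moves the barrier, counted from the reactant at its lowest located minimum, by 0.9 kcal/mol: the two values count as about the same. Finally, going from B3LYP-D3(BJ)/def2-SVP to ωB97M-V/def2-TZVP//B3LYP-D3(BJ)/def2-SVP, in electronic energy in the gas phase, raises the barrier, counted from the reactant at its lowest located minimum, by 6.9 kcal/mol.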